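Which bonds have to be made and broken in `[N-:6]=[N+:8]=[O:9].CCOC(=O)C[C:5]#[CH:2]>>CCOC(=O)C[c:5]1[n:6][n:8][o:9][cH:2]1`, and what sits at the atoms that carry them?

The step drawn here, read from left to right, is a 1,3-dipolar cycloaddition of nitrous oxide to an alkyne.

Two bonds form: O9-C2, between the oxygen end of nitrous oxide and the alkyne carbon that bears hydrogen, and N6-C5, between the nitrogen end and the alkyne carbon that bears the side chain. No bond breaks outright, and no atom leaves either molecule. Three bonds are drawn differently on the two sides: O9-N8 and N8-N6 are double on the left, C2-C5 is triple on the left, and on the right all three belong to the new ring. The left side holds two separate molecules. Nitrous oxide is a chain of three atoms with N8 at its centre; as drawn, N6 bears a negative formal charge and N8 a positive one. The other molecule is the ethyl ester of a terminal alkyne, in which a methylene group links C5 to the ester carbonyl carbon. The right side holds a single neutral molecule, an ethyl ester again, built round a ring of five atoms: one oxygen, two nitrogens and two carbons, in the sequence C5, N6, N8, O9, C2. Its formal charges are gone, and the methylene group on C5 is the ring's only substituent.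

Each reaction energy is the difference between the separate, relaxed molecules of the two sides: what the product side has, less what the reactant side has; in this class two molecules become one; a single level serves throughout, B3LYP-D3(BJ)/def2-SVP in the gas phase, for geometries and harmonic frequencies too; 298.15 K, every species an ideal gas at 1 atm; the entropy term means minus the temperature times the entropy of the product side less that of the reactant side, so lost entropy shows as a plus. The correction of this step is +15.0 kcal/mol: its reaction energy is -47.5 kcal/mol in electronic energy and -32.5 kcal/mol in free energy. Two molecules end as one, so free motion has turned into vibration: the entropy term alone comes to +12.6 kcal/mol; beside the entropy term stands +2.4 kcal/mol of zero-point energy and thermal enthalpy. Taking every class together, over 30,148 computed steps in which two molecules become one, none larger than 28 non-hydrogen atoms, the middle one of the corrections is +18.1 kcal/mol; four in five stay between +16.0 kcal/mol and +19.8 kcal/mol; for a step whose class is not counted, that gives the rule by the count of molecules: electronic reaction energy plus 18.1 kcal/mol, margin 2.1 kcal/mol. The margin is too narrow for some kinds of joining, though, whose correction is only about 15 kcal/mol. In this class by itself 119 steps are counted: a median correction of +15.0 kcal/mol, with four in five from +14.5 kcal/mol to +16.3 kcal/mol; the step told here stands inside that range. The class's own rule puts the reaction energy in free energy of a further step of the class at its electronic reaction energy plus 15.0 kcal/mol, margin 1.3 kcal/mol, and at least four in five of the counted corrections lie that near the median; a margin here is on the correction alone, not on the reaction energy's own accuracy. For this step the count of molecules alone leads to -29.4 kcal/mol, the calculation to -32.5 kcal/mol: a gap of 3.1 kcal/mol, outside the count's margin of 2.1 kcal/mol. The class's rule on this step: -47.5 kcal/mol plus 15.0 kcal/mol gives -32.5 kcal/mol, which is the computed value to the tenth; here the class's rule comes nearer.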